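The step as drawn is `FC(F)(F)c1ccc([C:2]#[N+:5][N-:7][C:8](c2ccccc2)=[O:9])cc1>>FC(F)(F)c1ccc(-[c:2]2[o:9][c:8](-c3ccccc3)[n:7][n:5]2)cc1`. On one end of the reacting chain, C2 bears a benzene ring with a trifluoromethyl group para to the point of attachment, and C2 is triply bonded to N5. N5 carries a formal positive charge and is singly bonded to N7, which carries a formal negative charge; the reactant as a whole is neutral. N7 is singly bonded to C8, a carbonyl carbon that bears a plain phenyl ring and is doubly bonded to O9. No hydrogen sits on any of the five chain atoms C2, N5, N7, C8 and O9, and the only groups next to them are the two aromatic rings, one on C2 and one on C8.

In this step the two ends of the chain meet: C2-O9 forms. C8-O9 drops to a single bond, N7-C8 rises to a double bond, and C2-N5 goes from the triple bond of the reactant to a double bond. The product is a neutral molecule with a new five-membered ring of two carbon atoms, two nitrogen atoms and one oxygen atom. N5 and N7 now carry no formal charge, and O9 bridges C2 and C8.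

As drawn, this reaction is a ring closure of an N-acyl nitrile imine to a 1,3,4-oxadiazole; a card (the numbers of one class's reactions, counted together) of that class is counted over 36 such reactions that we have computed ourselves; these reactions all start from a nitrile imine with a carbon-bound group on the nitrile carbon and an acyl, methoxycarbonyl, dimethylcarbamoyl or (methylthio)carbonyl group on the end nitrogen. At ωB97M-V/def2-TZVP//B3LYP-D3(BJ)/def2-SVP in the gas phase, all energies are electronic; a barrier counts from the minimum at the reactant end of the path. The card's barriers have a median of 5.1 kcal/mol; eight of ten lie between 4.8 kcal/mol and 5.7 kcal/mol. As an estimate for a member left out, the median of the others has a mean absolute error of 0.4 kcal/mol; for 100% of the members it lies within two kcal/mol. Made without this reaction, the estimate is 5.1 kcal/mol. The calculation on this reaction itself puts the barrier at 4.9 kcal/mol. Against the card's middle eight tenths this barrier lies at the span's lower edge, within 0.1 kcal/mol of that end. At 0.2 kcal/mol too high, the estimate's miss is smaller than the card's mean error of 0.4 kcal/mol. At the saddle point, for C2-O9 eight of ten of the card's reactions have 2.28 Å to 2.31 Å, the card estimates 2.30 Å, and the calculation gives 2.31 Å.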